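`[N-:3]=[N+:1]=[O:2].C[C:5](C)=[CH:9]Oc1ccccc1`

Start with the ring of five reacting atoms at the saddle point, O2, N1, N3, C9 and C5, and find them in the reaction as drawn: `[N-:3]=[N+:1]=[O:2].C[C:5](C)=[CH:9]Oc1ccccc1>>C[C:5]1(C)[O:2][N:1]=[N:3][C@@H:9]1Oc1ccccc1`. As drawn, from left to right, this step is a 1,3-dipolar cycloaddition of nitrous oxide to an alkene.

What can you read off the structures? O2 is the oxygen end of nitrous oxide and N3 its nitrogen end, with N1 between them. C5 carries two methyl groups, and C9 carries one hydrogen and the phenoxy group. Which bonds are new? O2-C5 forms and N3-C9 forms. C5-C9 drops to a single bond. O2-N1 drops to a single bond.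

Where does the geometry come from? The saddle point and the minima on both sides were optimised at B3LYP-D3(BJ)/def2-SVP, and every other level you meet today is a single point on those geometries. Two questions stand open. How high is the barrier at each level? And how far does the number differ from level to level?

Before any energy, one convention: what follows is electronic energy at B3LYP-D3(BJ)/def2-SVP in the gas phase, with each barrier counted from the separated molecules, wherever nothing else is named.

Take the shifts first. What does another basis set alone do to the barrier? With B3LYP-D3(BJ)/def2-SVP as the reference, B3LYP-D3(BJ)/6-31G(d)//B3LYP-D3(BJ)/def2-SVP gives a barrier, counted from the separated molecules, that is 1.7 kcal/mol lower, in electronic energy in the gas phase. What about another functional and another basis set in one go? With B3LYP-D3(BJ)/def2-SVP as the reference, PBE0-D3(BJ)/def2-TZVP//B3LYP-D3(BJ)/def2-SVP gives a barrier, counted from the separated molecules, that is 3.9 kcal/mol higher, in electronic energy in the gas phase. Now keep the basis set of the reference and take another functional. With B3LYP-D3(BJ)/def2-SVP as the reference, ωB97X-D/def2-SVP//B3LYP-D3(BJ)/def2-SVP gives a barrier, counted from the separated molecules, that is 5.3 kcal/mol higher, in electronic energy in the gas phase. And that same functional with another basis set? With B3LYP-D3(BJ)/def2-SVP as the reference, ωB97X-D/def2-TZVP//B3LYP-D3(BJ)/def2-SVP gives a barrier, counted from the separated molecules, that is 9.2 kcal/mol higher, in electronic energy in the gas phase.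

Now the barriers themselves, in the same order of levels, with the reference at the head. On the geometries optimised at B3LYP-D3(BJ)/def2-SVP, the saddle point's and those of the minima on both sides, the barrier in electronic energy above the separated molecules in the gas phase comes to 24.3 kcal/mol at B3LYP-D3(BJ)/def2-SVP, 22.6 kcal/mol at B3LYP-D3(BJ)/6-31G(d), 28.2 kcal/mol at PBE0-D3(BJ)/def2-TZVP, 29.6 kcal/mol at ωB97X-D/def2-SVP and 33.5 kcal/mol at ωB97X-D/def2-TZVP.

What about the product side, `CC1(C)ON=N[C@@H]1Oc1ccccc1`? Beginning with the reference, the calculation has a -8.0 kcal/mol reaction energy at B3LYP-D3(BJ)/def2-SVP in the gas phase, in electronic energy, between the separate, relaxed molecules of the two sides. Beside it stands a -12.1 kcal/mol reaction energy at B3LYP-D3(BJ)/6-31G(d)//B3LYP-D3(BJ)/def2-SVP in the gas phase, in electronic energy, between the separate, relaxed molecules of the two sides. Then comes a -10.1 kcal/mol reaction energy at PBE0-D3(BJ)/def2-TZVP//B3LYP-D3(BJ)/def2-SVP in the gas phase, in electronic energy, between the separate, relaxed molecules of the two sides. Next you have a -12.3 kcal/mol reaction energy at ωB97X-D/def2-SVP//B3LYP-D3(BJ)/def2-SVP in the gas phase, in electronic energy, between the separate, relaxed molecules of the two sides. The list closes with a -8.0 kcal/mol reaction energy at ωB97X-D/def2-TZVP//B3LYP-D3(BJ)/def2-SVP in the gas phase, in electronic energy, between the separate, relaxed molecules of the two sides.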